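Student: What happens to the bonds in `COC[C:4]#[N+:6][CH2-:1].CN(C)[C:9]#[N:7]>>COC[C:4]1=[N:6][CH2:1][N:7]=[C:9]1N(C)C`, and which of the two molecules gives electrons to the other?

Tutor: Let us begin with the frontier orbitals, and for that the two molecules need names: partner A is `[CH2-:1][N+:6]#[C:4]COC`, which bears C1, C4 and N6, and partner B is `CN(C)[C:9]#[N:7]`, which bears N7 and C9. The calculation places the HOMO of partner A at -5.6 eV at B3LYP-D3(BJ)/def2-SVP and the LUMO of partner A at -0.4 eV at B3LYP-D3(BJ)/def2-SVP. For the other molecule it places the HOMO of partner B at -6.6 eV at B3LYP-D3(BJ)/def2-SVP and the LUMO of partner B at 1.0 eV at B3LYP-D3(BJ)/def2-SVP. Which pairing of a filled and an empty orbital lies closer? The gap from the HOMO of partner B to the LUMO of partner A at B3LYP-D3(BJ)/def2-SVP, 6.3 eV, is smaller than the gap from the HOMO of partner A to the LUMO of partner B at B3LYP-D3(BJ)/def2-SVP, 6.6 eV. Hold on to that while we read the structures.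

The step drawn here, read from left to right, is a 1,3-dipolar cycloaddition of a nitrile ylide to a cyano group. In partner A, C1 is a methylene end with a formal negative charge, and N6 bears a formal positive charge and is triple-bonded to C4, which carries the methoxymethyl group. In partner B, C9 carries the dimethylamino group and is triple-bonded to N7. Both substituents sit on the two carbons that must join. Two bonds have to form, C4-C9 and C1-N7. C9-N7 and C4-N6 are drawn triple on the left and double on the right. The product is a five-membered ring.

That leaves open questions. Do the two new bonds form in a single stage or in separate stages? How long are they at the saddle point, and how far has each one come there? Here, the path runs in one stage. The optimised structure has 2.45 Å for C4-C9 and 2.24 Å for C1-N7 at the transition state. The finished ring has C4-C9 measuring 1.51 Å at the product end of the path and C1-N7 measuring 1.44 Å.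

To say how far a bond has come, we need a scale: bond orders are Wiberg bond orders in the IAO basis and charges are IAO charges, at B3LYP-D3(BJ)/def2-SVP. On that scale, C4-C9 has covered 22% of the way to its product bond order at the transition state, and C1-N7 has covered 23% of the way to its product bond order. C1-N7 and C4-C9 are about equally far along at the transition state. Two of the bonds that change their computed order are C9-N7, with a bond order of 2.46 at the transition state, and C1-N6, which is drawn single on both sides, with a bond order of 1.53. Where does the saddle point lie between the two ends? The transition state is early.

Now your second question: which molecule gives electrons? In the calculation, partner A has given up 0.13 e of charge at the transition state, and partner B has taken up 0.13 e of charge at the transition state. Look next at the two atoms of one new bond. The methylene end shows a charge of -0.28 e on C1 at the reactant end of the path and then a charge of -0.11 e on C1 at the transition state. Its future neighbour shows a charge of -0.34 e on N7 at the reactant end of the path and then a charge of -0.38 e on N7 at the transition state.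

Only now come the energies: here the level is ωB97M-V/def2-TZVP//B3LYP-D3(BJ)/def2-SVP in the gas phase, energies are told in electronic energy with zero-point energy and a barrier is measured from the separated molecules, save where something else is named. How high is the barrier? The calculation arrives at a barrier of 10.0 kcal/mol at ωB97M-V/def2-TZVP//B3LYP-D3(BJ)/def2-SVP in the gas phase, in electronic energy with zero-point energy, above the separated molecules. What does it cost to bend each partner into shape, and what comes back from their contact? The electronic distortion energy of partner A at B3LYP-D3(BJ)/def2-SVP in the gas phase, 13.0 kcal/mol, is larger than that of partner B, 9.8 kcal/mol. The 13.0 kcal/mol of electronic energy to distort partner A, the 9.8 kcal/mol of electronic energy to distort partner B and the electronic interaction energy of -17.4 kcal/mol between them add up to the barrier of 5.4 kcal/mol in electronic energy above the separated molecules at B3LYP-D3(BJ)/def2-SVP in the gas phase. And where does the step end? It ends with a -65.6 kcal/mol reaction energy at ωB97M-V/def2-TZVP//B3LYP-D3(BJ)/def2-SVP in the gas phase, in electronic energy with zero-point energy, between the separate, relaxed molecules of the two sides.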